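`C[Si](C)(C)C[C@@H:7]1[CH:2]=[CH:1][S:5]1>>C[Si](C)(C)C/[CH:7]=[CH:2]/[CH:1]=[S:5]`

`Fc1ccc([C@H:7]2[CH:2]=[CH:1][S:5]2)cc1>>Fc1ccc(/[CH:7]=[CH:2]/[CH:1]=[S:5])cc1`

The pair shown is made of two reactions of a single class: from left to right as drawn, a four-electron ring opening of a 2H-thiete each time.

One group separates the two structures: the substituent on C7, a (trimethylsilyl)methyl group in the (trimethylsilyl)methyl member and a 4-fluorophenyl group in the 4-fluorophenyl member. The left-hand side of each reaction is a four-membered ring of one sulfur atom and three carbon atoms, with one carbon-carbon double bond in the ring. The right-hand side of each is an open chain with a carbon-sulfur double bond at one end. The bond changes are the same in both members. S5-C7 breaks, which opens the ring. C2-C7 rises to a double bond, and S5-C1 rises to a double bond as well. C1-C2 drops to a single bond. The chain on the right runs C7, C2, C1, S5, with S5 at its end, and the double bond C2-C7 is drawn trans. C7 is a stereocentre on the left-hand side and is none on the right.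

The changed group stands directly on C7 on both sides, so it sits on an atom whose bonds change. In the (trimethylsilyl)methyl member, a methylene carbon is joined to C7, and that carbon bears the silicon atom with its three methyl groups. In the 4-fluorophenyl member, a carbon of the benzene ring is joined to C7, and the fluorine stands para to that carbon.

Reaction energies are ranked with their signs, the more negative being the lower, and not ranked at 1.0 kcal/mol or less apart; the reaction energies compared are electronic ones, for the gas phase; the same structures, those optimised at B3LYP-D3(BJ)/def2-SVP, are used at both levels; both reaction energies are defined alike: the difference between the reactant and the product, each at its lowest located minimum, with the left-hand side subtracted.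

The reaction energies at B3LYP/def2-SVP are -15.0 kcal/mol (the (trimethylsilyl)methyl member) and -16.5 kcal/mol (the 4-fluorophenyl member); the 4-fluorophenyl member's reaction energy is the lower of the two, by 1.5 kcal/mol.

The (trimethylsilyl)methyl member's reaction energy at B3LYP-D3(BJ)/def2-SVP amounts to -13.3 kcal/mol, the 4-fluorophenyl member's to -14.7 kcal/mol; the two differ by 1.4 kcal/mol, with the 4-fluorophenyl member the lower.

The difference, the 4-fluorophenyl member's reaction energy less the (trimethylsilyl)methyl member's, is what a formal exchange would cost or give: the 4-fluorophenyl member's reaction forwards together with the (trimethylsilyl)methyl member's backwards.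

As the level changes, the (trimethylsilyl)methyl member's reaction energy shifts by +1.7 kcal/mol, the 4-fluorophenyl member's by +1.8 kcal/mol; the difference was -1.5 kcal/mol and becomes -1.4 kcal/mol: a change of 0.1 kcal/mol.

In this class, where 54 pairs of 45 reactions are counted, a pair's difference changes by a median of 0.5 kcal/mol, against 1.0 kcal/mol for a reaction energy alone, both as sizes; in eight pairs out of ten the change is 0.7 kcal/mol or less; of 37 pairs with a lower member at B3LYP/def2-SVP, that member is still the lower at B3LYP-D3(BJ)/def2-SVP in 36, the other one in none, and the call is too close in 1; this pair was itself counted.

If the pair is a new one of this class, take the difference at B3LYP-D3(BJ)/def2-SVP to be its value at B3LYP/def2-SVP: within 0.7 kcal/mol of that value eight times out of ten; of the 37 ranked pairs the ranking survives in 36; single reaction energies are shifted at least twice as much, 1.0 kcal/mol against 0.5 kcal/mol in the median; the 0.7 kcal/mol reflects how the differences scatter, not how accurate either level is.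

The rule, applied to this pair, misses by 0.1 kcal/mol, within the 0.7 kcal/mol allowed; the 4-fluorophenyl member stays the lower member, at B3LYP/def2-SVP and at B3LYP-D3(BJ)/def2-SVP.

How often such an estimate holds was counted on some computed cases of the class; for further cases it may hold less often.

B3LYP-D3(BJ)/def2-SVP puts the reaction energies too low: on the same geometries ωB97M-V/def2-TZVP gives -7.5 kcal/mol for the (trimethylsilyl)methyl member and -7.1 kcal/mol for the 4-fluorophenyl member. By those values the two reaction energies are too close to rank.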